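`CC(=O)[CH:9]=[N+:1]=[N-:4].c1coc([C:7]#[CH:6])n1`

Start with the ring of five atoms, C9, N1, N4, C6 and C7, as you read this reaction: `CC(=O)[CH:9]=[N+:1]=[N-:4].c1coc([C:7]#[CH:6])n1>>CC(=O)[C@H:9]1[N:1]=[N:4][CH:6]=[C:7]1c1ncco1`. The step drawn here, read from left to right, is a 1,3-dipolar cycloaddition of a diazo compound to an alkyne. What are the molecules? On the left you have the diazo compound `CC(=O)[CH:9]=[N+:1]=[N-:4]`, a ketone in which C9 carries an acetyl group and one hydrogen. In its diazo unit, N1 bears a formal positive charge and the end nitrogen N4 a formal negative one. Beside it stands the alkyne `[CH:6]#[C:7]c1ncco1`. Its inner carbon C7 carries an oxazole ring, joined through the ring carbon that lies between oxygen and nitrogen, and its end carbon C6 carries one hydrogen. On the right you have a single molecule, `CC(=O)[C@H:9]1[N:1]=[N:4][CH:6]=[C:7]1c1ncco1`, with no formal charges. Which bonds are new? C9-C7 forms and N4-C6 forms, and with these two bonds the ring closes. Which are gone? You lose no link between two atoms outright, but C9-N1 drops to a single bond, and C7-C6, a triple bond in the alkyne, drops to a double bond. And C9? It becomes a stereocentre, drawn as a single mirror form.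

The level is B3LYP-D3(BJ)/def2-SVP in the gas phase, for geometries and harmonic frequencies too; the class is one in which two molecules become one; both reaction energies are taken between the separate, relaxed molecules of the two sides, the reactant side's energy being taken off the product side's. For this step the calculation gives a reaction energy of -51.2 kcal/mol in electronic energy and of -46.9 kcal/mol with zero-point energy: its correction is +4.3 kcal/mol. The correction is a change in zero-point energy, the energy that every vibration keeps even at absolute zero: one molecule made from two has more vibrations than the two had together. Whatever the class, over 22,029 computed steps in which two molecules become one, the largest with 28 non-hydrogen atoms, around a median of +4.5 kcal/mol, four in five of the corrections lie from +3.4 kcal/mol to +5.6 kcal/mol; for a similar step of a class not counted here: add 4.5 kcal/mol to its electronic reaction energy; margin 1.1 kcal/mol. That count is mostly of cycloadditions, though, and a whole class of any kind can lie outside its margin. Within the class, over 479 counted steps, the correction has its median at +4.5 kcal/mol; +3.7 kcal/mol to +5.4 kcal/mol holds four of five; the step told here stands inside that range. The finer rule puts the reaction energy with zero-point energy of a further step of the class at its electronic reaction energy plus 4.5 kcal/mol, margin 0.9 kcal/mol (how far that range reaches from its median); the two margins come from how far the corrections scatter; the error of the level itself is in neither. For this step the coarser estimate is -46.7 kcal/mol, the computed value -46.9 kcal/mol: 0.2 kcal/mol away, inside the coarser rule's margin of 1.1 kcal/mol. The class's rule on this step: -51.2 kcal/mol plus 4.5 kcal/mol gives -46.7 kcal/mol, 0.2 kcal/mol from the computed -46.9 kcal/mol, inside the class's margin of 0.9 kcal/mol; of the two rules neither lands nearer.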